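Picture somebody handed this drawing and nothing else: `COC(=O)[c:4]1[cH:8][cH:5]oc(=O)[cH:1]1.CO[C:9]#[CH:7]>>COC(=O)[C:4]1=[CH:8][C@H:5]2OC(=O)[C@@H:1]1[C:9](OC)=[CH:7]2`. The forecaster thought of the ring as a four-carbon diene with C1 and C5 as its ends, and it thought of the alkyne as the two-carbon partner. The step drawn here, read from left to right, is a Diels-Alder reaction of a 2-pyrone with an alkyne. Partner A is `COC(=O)[c:4]1[cH:8][cH:5]oc(=O)[cH:1]1`, which bears C1, C4, C5 and C8, and partner B is `[CH:7]#[C:9]OC`, which bears C7 and C9.

Before we go on, read the drawing with me. What does partner A look like? It is a six-membered ring made of the ring oxygen, the lactone carbonyl carbon, C1, C4, C8 and C5. The ester group sits on C4, C5 is bound to the ring oxygen, and C1 is bound to the lactone carbonyl carbon. And partner B? It has a triple bond between C9 and C7, with the methoxy group on C9 and a hydrogen on C7. What must happen when you bring them together? Two new bonds form, C1-C9 and C5-C7, and the ring oxygen with the lactone carbonyl becomes a bridge between C5 and C1. In the product you can see that C4-C8 is a double bond, C1-C4 and C8-C5 are single bonds, and C9-C7 is a double bond.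

Now follow the forecaster. It reasoned that the ester group and the lactone carbonyl would make partner A an electron-poor diene. The forecaster argued that C5 would be the most electrophilic end of that diene. The methoxy group on C9 should push electron density onto C7, and C7 should be the nucleophilic end. What pairing would you draw from that? C7 should reach for C5, and C9 should trail toward C1. The forecaster expected an uneven transition state, with C5-C7 the short bond and C1-C9 the long one. It guessed a definite length for each of the two. Both partners should be sluggish in such an addition, and bringing two molecules together should carry an entropic penalty. The forecaster guessed a figure for the barrier along those lines. Over both forming bonds the transition state should be central.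

Now turn to the calculation, and start at the saddle point. It carries a single imaginary frequency of 498i cm-1, and the path runs in one stage. What about the two distances you have been waiting for? The optimised structure has C1-C9 at 2.25 Å at the transition state. The forecast of 2.60 Å for C1-C9 came out 0.35 Å too long. Then comes C5-C7 at 2.27 Å. The forecast of 2.12 Å for C5-C7 came out 0.15 Å too short, which counts as a hit. But the guess of an uneven transition state, with C5-C7 the short bond, does not hold: the two lengths are nearly equal. For scale, the calculation has C1-C9 at 1.52 Å at the product end of the path and C5-C7 at 1.52 Å.

Now a second measure. Charges are IAO charges and bond orders are Wiberg bond orders in the IAO basis, at B3LYP-D3(BJ)/def2-SVP. At the saddle point you read C1-C9 with a bond order of 0.29 at the transition state and C5-C7 with a bond order of 0.30. Around the ring stand C4-C8 with a bond order of 1.37, C1-C4 with a bond order of 1.38 and C8-C5 with a bond order of 1.41. On the alkyne side stands C9-C7 with a bond order of 2.36. And how far has the pair of new bonds come? The two forming bonds have made 30% of their change in bond order on average. The blind forecast that the transition state would be central does not hold: this is an early transition state.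

Do the two new bonds move in step? Along the path C5-C7 and C1-C9 change together, and C5-C7 and C1-C9 are about equally far along at the transition state. The motion across the saddle point tells you the same thing in its own way: of the stretching of the two forming bonds in the imaginary mode, C1-C9 makes up 49%.

Which pair of frontier orbitals stands closest? The gap from the HOMO of partner B to the LUMO of partner A at B3LYP-D3(BJ)/def2-SVP, 4.0 eV, is smaller than the gap from the HOMO of partner A to the LUMO of partner B at B3LYP-D3(BJ)/def2-SVP, 8.2 eV.

That leaves the energies. Unless something else is named, an energy here is a free energy (low modes after Grimme, 1 M) at ωB97M-V/def2-TZVP on geometries from B3LYP-D3(BJ)/def2-SVP in the gas phase, and a barrier is counted from the separated molecules. From one side of the arrow to the other the calculation gives a reaction energy of -35.1 kcal/mol in free energy (low modes after Grimme, 1 M) between the separate, relaxed molecules of the two sides at ωB97M-V/def2-TZVP//B3LYP-D3(BJ)/def2-SVP in the gas phase. And how high is the climb on the way? The saddle point stands at a barrier in free energy (low modes after Grimme, 1 M) above the separated molecules at ωB97M-V/def2-TZVP//B3LYP-D3(BJ)/def2-SVP in the gas phase that comes to 32.5 kcal/mol. The blind forecast of 30.0 kcal/mol for the barrier in free energy (low modes after Grimme, 1 M) above the separated molecules at ωB97M-V/def2-TZVP//B3LYP-D3(BJ)/def2-SVP in the gas phase came out 2.5 kcal/mol too low.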